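Take the left side of `CC[c:7]1cc[c:10]([O:2][CH2:5]/[CH:6]=[CH:9]/C)[cH:8][cH:1]1>>CC[C:7]1=[CH:1][C@H:8]([C@H:9](C)[CH:6]=[CH2:5])[C:10](=[O:2])C=C1`. O2 sits on the ring carbon C10 and on the methylene carbon C5. C5 carries C6, C6 is double-bonded to C9, and C9 bears a methyl group. C8 is a ring carbon next to C10 and still carries its hydrogen, C1 lies between C8 and C7, and the ethyl group stands on C7, across the ring from C10.

Which bonds change between the two sides? C8-C9 forms and O2-C5 breaks. C10-O2, C5-C6 and C1-C7 each rise to a double bond, while C6-C9, C8-C10 and C8-C1 each drop to a single bond. The step drawn here, read from left to right, is a Claisen-type [3,3]-sigmatropic rearrangement of an allyl vinyl or allyl aryl ether, sulfide or amine.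

Where do the geometries come from? The saddle point and the minima on both sides were optimised at B3LYP-D3(BJ)/def2-SVP, and every other level here is a single point on those geometries. At the saddle point, O2, C5, C6, C9, C8 and C10 form a ring, and its shape is a boat.

How high is the barrier at the level of the geometries? For the energies, the level is B3LYP-D3(BJ)/def2-SVP in the gas phase, the energies are given in electronic energy and a barrier is counted from the reactant at its lowest located minimum, unless something else is named. The step has a barrier that comes to 36.1 kcal/mol above the reactant at its lowest located minimum, in electronic energy at B3LYP-D3(BJ)/def2-SVP in the gas phase. Its two ends are separated by a 12.8 kcal/mol reaction energy between the reactant and the product, each at its lowest located minimum, in electronic energy at B3LYP-D3(BJ)/def2-SVP in the gas phase.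

What becomes of these numbers when the dispersion term is taken out of the level? The step now has a barrier that comes to 41.3 kcal/mol above the reactant at its lowest located minimum, in electronic energy at B3LYP/def2-SVP//B3LYP-D3(BJ)/def2-SVP in the gas phase. Its two ends now stand apart by a 16.0 kcal/mol reaction energy between the reactant and the product, each at its lowest located minimum, in electronic energy at B3LYP/def2-SVP//B3LYP-D3(BJ)/def2-SVP in the gas phase. As a separate figure, at B3LYP-D3(BJ)/def2-SVP, in electronic energy, the D3(BJ) dispersion term lowers the barrier, counted from the reactant at its lowest located minimum, by 5.2 kcal/mol.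

What does PBE0-D3(BJ)/def2-SVP give on the same geometries? This single point yields a barrier that comes to 40.5 kcal/mol above the reactant at its lowest located minimum, in electronic energy at PBE0-D3(BJ)/def2-SVP//B3LYP-D3(BJ)/def2-SVP in the gas phase. Beside it stands a 12.9 kcal/mol reaction energy between the reactant and the product, each at its lowest located minimum, in electronic energy at PBE0-D3(BJ)/def2-SVP//B3LYP-D3(BJ)/def2-SVP in the gas phase. In electronic energy in the gas phase, the change from B3LYP-D3(BJ)/def2-SVP to PBE0-D3(BJ)/def2-SVP//B3LYP-D3(BJ)/def2-SVP raises the barrier, counted from the reactant at its lowest located minimum, by 4.4 kcal/mol.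

And PBE0-D3(BJ)/def2-TZVP, with the other basis set? Here the calculation arrives at a barrier that comes to 38.7 kcal/mol above the reactant at its lowest located minimum, in electronic energy at PBE0-D3(BJ)/def2-TZVP//B3LYP-D3(BJ)/def2-SVP in the gas phase. The two ends come with a 12.1 kcal/mol reaction energy between the reactant and the product, each at its lowest located minimum, in electronic energy at PBE0-D3(BJ)/def2-TZVP//B3LYP-D3(BJ)/def2-SVP in the gas phase. In electronic energy in the gas phase, the change from B3LYP-D3(BJ)/def2-SVP to PBE0-D3(BJ)/def2-TZVP//B3LYP-D3(BJ)/def2-SVP raises the barrier, counted from the reactant at its lowest located minimum, by 2.6 kcal/mol.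

One level remains, M06-2X/def2-TZVP. Its single point shows a barrier that comes to 44.6 kcal/mol above the reactant at its lowest located minimum, in electronic energy at M06-2X/def2-TZVP//B3LYP-D3(BJ)/def2-SVP in the gas phase. With it goes a 13.9 kcal/mol reaction energy between the reactant and the product, each at its lowest located minimum, in electronic energy at M06-2X/def2-TZVP//B3LYP-D3(BJ)/def2-SVP in the gas phase. In electronic energy in the gas phase, the change from B3LYP-D3(BJ)/def2-SVP to M06-2X/def2-TZVP//B3LYP-D3(BJ)/def2-SVP raises the barrier, counted from the reactant at its lowest located minimum, by 8.5 kcal/mol.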